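The question is which bonds change in `c1n[cH:3][n:1][n:8][cH:2]1.C[C:6]#[C:4]Br>>C[c:6]1[cH:3]nc[cH:2][c:4]1Br.[N:8]#[N:1]`, what barrier the step has in two kinds of calculation, and what that allows for on a next step of its class. The ring `c1[cH:2][n:8][n:1][cH:3]n1` has six atoms, three of them nitrogen: N1 and N8 are bonded to each other, C3 stands between N1 and the third ring nitrogen, C2 stands next to N8, and C2 and C3 each carry one hydrogen. The alkyne `C[C:6]#[C:4]Br` has bromine on C4 and a methyl group on C6. As drawn, from left to right, this step is a Diels-Alder reaction of a triazine or pyridazine with an alkyne in which dinitrogen leaves in the same kinetic step. From the saddle point the path followed at this level leads down to the aromatic ring and dinitrogen and passes the bicyclic adduct's geometry without stopping at a minimum. C2-C4 forms and C3-C6 forms, joining the two alkyne carbons to the ring. C2-N8 breaks and N1-C3 breaks, and N1 and N8 leave as `N#N`, bonded to each other by a triple bond. The new ring `C[c:6]1[cH:3]nc[cH:2][c:4]1Br` is a pyridine in which C4-C6, a triple bond in the alkyne, is a ring bond; C4 bears bromine, C6 the methyl group, and C2 and C3 one hydrogen each. Barriers from the separated molecules, in electronic energy, in the gas phase, on geometries optimised at B3LYP-D3(BJ)/def2-SVP. -9.1 kcal/mol: by so much this step's barrier moves from B3LYP/def2-SVP, 30.0 kcal/mol, to B3LYP-D3(BJ)/def2-SVP, 20.9 kcal/mol. The moves of 296 steps computed alike in its class have the median -10.0 kcal/mol; eight of ten moves range from -11.9 kcal/mol to -8.5 kcal/mol: this step lies inside that span. Take the barrier at B3LYP/def2-SVP of a next step computed alike and add the median of its class; the barrier at B3LYP-D3(BJ)/def2-SVP should lie within 1.9 kcal/mol of that: of the steps counted, eight of ten or more bear that out. This step's own barriers, 30.0 kcal/mol at B3LYP/def2-SVP and 20.9 kcal/mol at B3LYP-D3(BJ)/def2-SVP, differ by 9.1 kcal/mol; the sum with the median is 20.0 kcal/mol, 0.9 kcal/mol the distance left: within the allowance. This step is one of the 296 steps counted.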